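In `CO[C@H]1[C@H](C=O)[C@@:8]2(C)[N:6]=[N:7][C@@H:5]1[N:3]=[N:1]2>>CO[C@H]1[C@H](C=O)[C:8](C)=[N:6][N:7]=[CH:5]1.[N:3]#[N:1]` C8 carries a methyl group and C5 a single hydrogen. The carbon next to C8 carries a formyl group, bonded through its carbonyl carbon, and a hydrogen. The carbon next to C5 carries a methoxy group, bonded through its oxygen, and a hydrogen. These two carbons are bonded to each other, and they make up one of three chains of two atoms that join C8 to C5. In the second chain N6 stands on C8 and N7 on C5, with a double bond between the two nitrogens. In the third chain N1 stands on C8 and N3 on C5, again with a double bond between the two nitrogens. The reactant is one neutral molecule, and it splits into two. The C8-N1 bond breaks and the N3-C5 bond breaks, and N1 and N3 leave as dinitrogen, where N1-N3 rises to a triple bond. In the other product C8-N6 rises to a double bond, C5-N7 rises to a double bond, and N7-N6 drops to a single bond. That product has a single ring of six atoms.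

This reaction's class has a card (the numbers of one class's reactions, counted together), which rests on 30 reactions of our own computing; each is, as drawn, a retro-Diels-Alder loss of dinitrogen from the bridged adduct of an azine and an alkene or allene; all of them start from the adduct of 3-methyl-1,2,4,5-tetrazine and an (E)-1,2-disubstituted alkene. At ωB97M-V/def2-TZVP//B3LYP-D3(BJ)/def2-SVP in the gas phase, all energies are electronic; a barrier counts from the minimum at the reactant end of the path. The barriers on the card centre on a median of 12.0 kcal/mol and, for eight of ten, stay between 11.4 kcal/mol and 13.0 kcal/mol. For a member left out, the estimate by the others' median lies 0.6 kcal/mol from its calculated barrier on the mean; it comes within two kcal/mol for 100% of the members. The other members' median gives this reaction 12.0 kcal/mol. For this reaction the calculation gives a barrier of 12.3 kcal/mol. Among the card's barriers this one lies inside the span that holds eight of ten. At 0.3 kcal/mol too low, the estimate's miss is smaller than the card's mean error of 0.6 kcal/mol. The card tells the two breaking bonds by their length: in each of its reactions the shorter one and the longer one; at the saddle point, the shorter breaking bond (N3-C5 here): between 1.77 Å and 1.81 Å in eight of ten of the card's reactions, 1.79 Å by the card's estimate, 1.77 Å in the calculation; the longer breaking bond (C8-N1 here): between 1.81 Å and 1.85 Å in eight of ten of the card's reactions, 1.83 Å by the card's estimate, 1.86 Å in the calculation.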